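`C[C:5](F)=[C:4]=O.COC(=O)OC[CH:2]=[O:6]`

Two bonds have to be made here: C5-C2 forms and C4-O6 forms. Nothing has to be cut outright. Instead, C5-C4 drops to a single bond and C2-O6 drops to a single bond.

Where do these atoms sit? Take the ketene `C[C:5](F)=[C:4]=O`. C5 carries a methyl group and a fluorine, and C4 is the carbon that bears the oxygen. Now take the aldehyde `COC(=O)OC[CH:2]=[O:6]`. C2 is the carbonyl carbon, O6 is its oxygen, and a methylene group links C2 to the methyl carbonate chain. That chain takes no part, as none of its bonds stands among the four that change.

With C5 joined to C2 and C4 joined to O6, a ring closes. The lactone ring as drawn has four members. You can check what each atom keeps: C5 holds on to its methyl group and its fluorine, C2 to its hydrogen and its methylene group, and C4 to its oxygen, now the carbonyl oxygen of the lactone. O6 becomes the ring oxygen.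

So where is the fork? Both paths change the same four bonds, and they go by the name of their product. One path is `C[C:5](F)=[C:4]=O.COC(=O)OC[CH:2]=[O:6]>>COC(=O)OC[C@H:2]1[C@:5](C)(F)[C:4](=O)[O:6]1`, and it gives the trans lactone `COC(=O)OC[C@@H]1OC(=O)[C@@]1(C)F`. The other is `C[C:5](F)=[C:4]=O.COC(=O)OC[CH:2]=[O:6]>>COC(=O)OC[C@H:2]1[C@@:5](C)(F)[C:4](=O)[O:6]1`, and it gives the cis lactone `COC(=O)OC[C@@H:2]1[O:6][C:4](=O)[C@:5]1(C)F`. Compare the two drawings and you see C2 written alike and the arrangement at C5 inverted.

That leaves you three open questions. How high is the barrier on each path? Can the two paths be told apart by it? And what differs between the two transition states?

Go to the transition states, then, and keep one convention in mind: the charges are IAO charges and the bond orders are of Wiberg's kind, in the IAO basis, at B3LYP-D3(BJ)/def2-SVP. On the trans lactone path, C5-C2 and C4-O6 are both bonds in the making at the saddle point, and the cis lactone path has the same two bonds in the making. How far have they come? In the calculation, the transition state is early in both paths.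

Now the energies: energies are given in electronic energy at ωB97M-V/def2-TZVP//B3LYP-D3(BJ)/def2-SVP in the gas phase, unless something else is named, and a barrier is counted from the separated molecules. How high are the two barriers? The calculation finds that the barrier in electronic energy above the separated molecules at ωB97M-V/def2-TZVP//B3LYP-D3(BJ)/def2-SVP in the gas phase on the trans lactone path, 19.1 kcal/mol, and that on the cis lactone path, 18.2 kcal/mol, are about the same. And the distance between them? Put as a gap, the barrier in electronic energy above the separated molecules at ωB97M-V/def2-TZVP//B3LYP-D3(BJ)/def2-SVP in the gas phase of the cis lactone path and that of the trans lactone path lie 0.9 kcal/mol apart, which counts as about the same. What is the verdict between the two paths? Here the cis lactone path and the trans lactone path lie too close to name a winner.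

What about the far end of each path, the two lactones themselves? For these, the reaction energy in electronic energy between the separate, relaxed molecules of the two sides at ωB97M-V/def2-TZVP//B3LYP-D3(BJ)/def2-SVP in the gas phase on the trans lactone path, -47.0 kcal/mol, and that on the cis lactone path, -47.4 kcal/mol, are about the same.

What, then, sets the two transition states apart? Walk through them one item at a time: the bonds C5-C2 and C4-O6, then the charges on C5, C4 and C2. Computed side by side, the two paths are about the same in the share of its change in bond order that C5-C2 has made, the share of its change in bond order that C4-O6 has made, the charge on C5, the charge on C4 and the charge on C2, all at the transition state.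

One atom remains, the oxygen of the aldehyde. Look at O6 on each path, where the optimised structures give a contrast: the charge on O6 at the transition state of the cis lactone path, -0.37 e, is more positive than that at the transition state of the trans lactone path, -0.41 e.

One further pair of barriers comes from the method behind the geometries. Set it beside the gap you have already seen: the barrier in electronic energy above the separated molecules at B3LYP-D3(BJ)/def2-SVP in the gas phase on the trans lactone path, 14.2 kcal/mol, is higher than that on the cis lactone path, 12.7 kcal/mol.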